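In `Cl[C:1]#[N+:7][O-:2].C[C:8](C)=[CH:6]Cl>>C[C:8]1(C)[O:2][N:7]=[C:1](Cl)[C@H:6]1Cl`, a chlorine sits on C1, a chlorine and a hydrogen sit on C6, and two methyl groups sit on C8. The step drawn here, read from left to right, is a 1,3-dipolar cycloaddition of a nitrile oxide to an alkene.

What are the two molecules on the left? The nitrile oxide is a chain of three heavy atoms beyond its chlorine: C1 is triple-bonded to N7, which bears a positive formal charge, and N7 is bonded to O2, which bears a negative one. The alkene is a neutral molecule with a double bond between C6 and C8.

What stands on the right? One neutral molecule, built on a five-membered ring of one oxygen, one nitrogen and three carbons. Its C6 is drawn with a defined configuration.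

Which bonds are new, and which are gone? C1-C6 forms, and O2-C8 forms. C6-C8 drops to a single bond. C1-N7, triple on the left, is drawn double on the right.

Electronic energies in the gas phase are used throughout; the two levels differ in how the energy is computed, not in the structures: the geometries are those of B3LYP-D3(BJ)/def2-SVP; a reaction energy is the difference between the separate, relaxed molecules of the two sides.

This step's reaction energy reads -45.8 kcal/mol at B3LYP/def2-SVP and -53.1 kcal/mol at B3LYP-D3(BJ)/def2-SVP: the reaction energy shifts by -7.3 kcal/mol.

Over 1,539 counted steps of this class, the median shift is -7.3 kcal/mol and eight of ten fall between -8.8 kcal/mol and -5.9 kcal/mol; this step is among those counted and lies inside that span.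

With a further step of this class in hand, the reaction energy at B3LYP-D3(BJ)/def2-SVP is estimated as the one at B3LYP/def2-SVP less 7.3 kcal/mol, with a margin of 1.5 kcal/mol (how far that span reaches from its median); that margin is on the change of level alone.

On this step -45.8 kcal/mol less 7.3 kcal/mol gives -53.1 kcal/mol, which is the value computed at B3LYP-D3(BJ)/def2-SVP to the tenth. On the same geometries the more reliable ωB97M-V/def2-TZVP gives this step a reaction energy of -60.5 kcal/mol.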